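A: The bonds to make and break, in `CC(C)Oc1ccc([CH2:6][c:2]2[n:5][o:4][c:3](=O)[o:8]2)cc1>>CC(C)Oc1ccc([CH2:6][N:5]=[C:2]=[O:8])cc1.O=[C:3]=[O:4]`: C6-N5 forms, while C6-C2, N5-O4 and C3-O8 break. The step drawn here, read from left to right, is a loss of carbon dioxide from a dioxazolone to an isocyanate (the Lossen type).

B: So C6 leaves C2 and ends on N5, and C2 stays joined to N5 and O8 in the isocyanate. C3 departs with O4 and its carbonyl oxygen as carbon dioxide. How high is the saddle point on the way there? From where is that height counted? Does it depend on the level of theory?

A: Start with the convention: barriers are counted from the reactant at its lowest located minimum; unless something else is named they are given in electronic energy, in the gas phase, at ωB97M-V/def2-TZVP//B3LYP-D3(BJ)/def2-SVP. For this step the calculation finds a 41.9 kcal/mol barrier in electronic energy above the reactant at its lowest located minimum at ωB97M-V/def2-TZVP//B3LYP-D3(BJ)/def2-SVP in the gas phase.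

B: This is a single molecule, with no second partner to separate from. The path also has a minimum at its reactant end, and that is a starting point of its own. What does the count from there give?

A: The path has a 41.9 kcal/mol barrier in electronic energy above the minimum at the reactant end of the path at ωB97M-V/def2-TZVP//B3LYP-D3(BJ)/def2-SVP in the gas phase.

B: Now keep the geometries and change the level. What does each one give?

A: Side by side, the barrier in electronic energy above the reactant at its lowest located minimum in the gas phase, always with the saddle point and the minima on both sides as optimised at B3LYP-D3(BJ)/def2-SVP, comes to 36.7 kcal/mol at B3LYP-D3(BJ)/def2-SVP, 36.2 kcal/mol at B3LYP-D3(BJ)/6-31G(d), 47.9 kcal/mol at M06-2X/6-31G(d), 40.1 kcal/mol at ωB97X-D/6-311+G(d,p) and 41.9 kcal/mol at ωB97M-V/def2-TZVP.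

B: Take those against the level of the geometry itself. Begin with the same functional in the other basis.

A: In the calculation, in electronic energy in the gas phase, the change from B3LYP-D3(BJ)/def2-SVP to B3LYP-D3(BJ)/6-31G(d)//B3LYP-D3(BJ)/def2-SVP moves the barrier, counted from the reactant at its lowest located minimum, by 0.5 kcal/mol, which counts as about the same.

B: And the two other functionals, one at a time?

A: Here, in electronic energy in the gas phase, the change from B3LYP-D3(BJ)/def2-SVP to M06-2X/6-31G(d)//B3LYP-D3(BJ)/def2-SVP raises the barrier, counted from the reactant at its lowest located minimum, by 11.2 kcal/mol.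

B: The remaining one?

A: Next, in electronic energy in the gas phase, the change from B3LYP-D3(BJ)/def2-SVP to ωB97X-D/6-311+G(d,p)//B3LYP-D3(BJ)/def2-SVP raises the barrier, counted from the reactant at its lowest located minimum, by 3.4 kcal/mol.

B: Where does the step lead, once the isocyanate and carbon dioxide are formed?

A: The step has a reaction energy of -40.0 kcal/mol in electronic energy between the minima at the two ends of the path at ωB97M-V/def2-TZVP//B3LYP-D3(BJ)/def2-SVP in the gas phase. The step shows a reaction energy of -45.3 kcal/mol in electronic energy between the minima at the two ends of the path at B3LYP-D3(BJ)/def2-SVP in the gas phase.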